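The forecaster thought first of a four-membered ring of reacting atoms, since a hydrogen would have to bridge two carbons that share no bond. It reasoned that so tight an arrangement should cost a great deal of energy.

What do the structures themselves say? The reactant is `O=[C:2](CCO)[O:3][CH3:1]`, a methyl ester with a hydroxyethyl chain on the carbonyl carbon C2. The products are `[O:3]=[CH2:1]` and `O=[CH:2]CCO`. Between the two drawings C2-H1 forms, C1-H1 breaks and O3-C2 breaks. In the reactant C1 and O3 share a single bond, and in the product they are drawn as a carbonyl pair. The reacting atoms C1, H1, C2 and O3 form a ring of four atoms at the transition state.

How high did the forecaster put the barrier? The forecaster pictured the hydrogen as a hydride aimed at a carbonyl carbon that it thought to be poorly suited to accept one. The forecaster judged that the methoxy carbon would have no group to steady a growing positive charge. It reasoned that the hydroxyethyl chain would be too remote to help, and that its small effect should count against the transfer. The forecaster concluded that neither partner would be activated, and that the barrier should be of the kind it associated with unimolecular four-centre eliminations.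

What did it think of the geometry? The forecaster expected the bond from C1 to H1 to be stretched yet short of broken. The forecaster expected the ester carbon-oxygen bond to be stretched by a larger proportion of its normal length. It reasoned that advanced carbon-oxygen cleavage would have to be weighed against an intermediate hydrogen transfer, and that the transition state should therefore be central.

The energies at B97-D3/def2-mSVP are electronic energies in the gas phase, each side as the set optimised it, the molecules of a side together as one complex: the energies and the saddle point come from the data set of Grambow, Pattanaik and Green, which checked that the motion of the imaginary mode fits the bonds that change and reports no path followed down from the saddle point. Ours, at B3LYP-D3(BJ)/def2-SVP on the set's geometries, are the bond orders (Wiberg, IAO basis), the IAO charges and any energy named at that level.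

Where does the hydrogen sit at the saddle point? The calculation gives a C1-H1 distance of 1.10 Å in the reactant. At the saddle point it gives a C1-H1 distance of 1.40 Å at the transition state and a C2-H1 distance of 1.39 Å. On these two distances: C2-H1 at the transition state, 1.39 Å, and C1-H1, 1.40 Å, are about the same.

How open is the ester bond? The calculation gives an O3-C2 distance of 1.36 Å in the reactant, and beside it stands an O3-C2 distance of 1.94 Å at the transition state.

What do the bond orders add? The calculation gives a bond order of 0.41 for C2-H1, a bond order of 0.42 for C1-H1 and a bond order of 0.36 for O3-C2. The bond that turns into the formaldehyde carbonyl shows a bond order of 1.30 for C1-O3. On the shares of change: C2-H1 has made 46% of its change in bond order, and C1-H1 has made 56% of its change in bond order. For the ester bond, O3-C2 has made 68% of its change in bond order. Over the set, the three forming and breaking bonds have made 57% of their change in bond order on average. The calculation also gives a synchronicity of 0.89 at the transition state.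

How is the charge spread over the ring? The calculation finds H1 with a charge of 0.14 e in the reactant and O3 with a charge of -0.34 e. At the saddle point it finds H1 with a charge of 0.05 e at the transition state and O3 with a charge of -0.51 e.

How high is the climb? The calculation gives a barrier above the reactant that comes to 73.0 kcal/mol. For the step as a whole it gives a reaction energy that comes to 30.3 kcal/mol. The way back has a reverse barrier of 42.7 kcal/mol above the products' complex.

What became of each item? On the bond from the methoxy carbon to hydrogen: the blind forecast of 1.40 Å for C1-H1 at the transition state is exactly the calculated value and counts as a hit. On the ester bond: the forecast of 1.95 Å for O3-C2 is 0.01 Å longer than the calculated value and counts as a hit. On the position of the saddle point: the blind forecast that the transition state would be central holds: the transition state is central. On the barrier: the blind forecast of 78.0 kcal/mol for the barrier lies 5.0 kcal/mol over the calculated value.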